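Study note, groups straight off the drawing: `C[C@:4]1([CH:3]=O)[CH:1]=[CH:5][CH:9]=[C:2]1c1ccoc1>>C[C:4]1=[C:2](c2ccoc2)[CH:9]=[CH:5][C@@H:1]1[CH:3]=O`. Left side: C4 is the quaternary ring carbon, and it carries a methyl group and a formyl group whose carbon is C3. The ring neighbours of C4 are C1 and C2. C1 carries one hydrogen. C2 carries a furan ring, attached through a furan carbon beta to the furan oxygen. C5 and C9 each carry one hydrogen and complete the five-membered carbocycle. So the formyl group starts on a carbon that also holds a methyl group, and the furan ring stands on C2, the other neighbour of that carbon. C4 is the stereocentre on the left.

As drawn, from left to right, this step is a [1,5]-sigmatropic shift of an acyl group around a cyclopentadiene ring.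

Now the account of the bonds. One molecule goes in and one comes out, with the same atoms on both sides, so the two structures are isomers. C3-C1 forms and C3-C4 breaks. These are the one bond made and the one bond lost in this step. The other four bonds on my list all lie in the ring. On the left the ring double bonds are C1-C5 and C9-C2. C1-C5 drops to a single bond. C9-C2 drops to a single bond. C4-C2 rises to a double bond. C5-C9 rises to a double bond.

Right side: C1 now holds its hydrogen plus the formyl group, and it is the one saturated carbon of the ring, the role C4 had on the left. C1 is also the stereocentre on the right. C4 keeps its methyl group and is now an alkene carbon, double-bonded to C2, which keeps the furan ring. That ring double bond has four carbon substituents and no hydrogen. The formyl group itself stays intact from end to end, and the furan ring is the same on both sides. Those are the six bond changes to carry along the path.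

A bond's progress is the share made of its change in Wiberg bond order from end to end of the path; the energies, electronic, in the gas phase, at B3LYP-D3(BJ)/def2-SVP, count from the minimum at the reactant end of the path. The barrier comes to 15.5 kcal/mol, the reaction energy to +0.7 kcal/mol. The saddle point has C3-C1 at 1.84 Å (bond order 0.48) and C3-C4 at 1.85 Å (bond order 0.46). There the two forming and breaking bonds have come 50% of their way on the mean; in its class, 97 steps computed alike, the median is 50% and eight of ten lie between 48% and 52%: this step lies inside that span. Of these steps the half with a reaction energy of -1.7 kcal/mol or under has its saddle points at a median of 49%, the other half at 50%: within a point of each other: in this class the two halves do not part; this step is of the half with the higher reaction energies. Three classes, computed alike and ordered by their median reaction energies, each with that median and, behind it, the median of how far the bonds have come at its saddle points: 151 steps of the kind a 1,3-dipolar cycloaddition of a nitrile imine to an alkyne: -107.7 kcal/mol, 15%; 371 steps of the kind a [2+2] cycloaddition of a ketene with a carbonyl compound to a beta-lactone: -30.4 kcal/mol, 34%; this step's own class, 97 steps: -1.7 kcal/mol, 50%. In this step's class the bonds have come within 2 points of the class's median in eight of ten or more of the steps: so much to allow for on a next step of the class.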